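Start at the reactant end of the path, with every bond as drawn: `O=Cc1cc[c:7](-[c:1]2[n:3][o:8][c:5](=O)[o:2]2)cn1>>O=Cc1cc[c:7]([N:3]=[C:1]=[O:2])cn1.O=[C:5]=[O:8]`. As drawn, from left to right, this step is a loss of carbon dioxide from a dioxazolone to an isocyanate (the Lossen type).

The left-hand side has a pyridine ring with a formyl group, joined to a five-membered ring. The link between them is C7-C1. Walk round that ring and you meet C1, N3, O8, C5 and O2, then C1 again. C5 also carries a carbonyl oxygen. Now look at the right-hand side. What has to happen? C7 sits on N3 there, so C7-N3 forms and C7-C1 breaks. O8 has parted from N3, so N3-O8 breaks. O2 has parted from C5, so C5-O2 breaks. That makes one bond forming and three breaking. C1 keeps N3 and O2 in the isocyanate, and C5 goes off with O8 and its carbonyl oxygen as carbon dioxide. In the drawn products C1-O2 rises to a double bond, and O8-C5 rises to a double bond. The formyl group stands the same on both sides.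

You need two conventions for the walk along the path. Barriers are counted from the minimum at the reactant end of the path; unless something else is named they are given in electronic energy, in the gas phase, at B3LYP-D3(BJ)/def2-SVP. Bond orders are Wiberg bond orders in the IAO basis.

Keep your eye on four bonds: C7-N3, C7-C1, N3-O8 and C5-O2. 2% into the stretch of the path in which the bonds change, the electronic energy at B3LYP-D3(BJ)/def2-SVP in the gas phase stands at 11.5 kcal/mol above the minimum at the reactant end of the path; C7-N3 is 2.40 Å long (bond order 0.01), C7-C1 is 1.50 Å long (1.00), N3-O8 is 1.44 Å long (0.96), C5-O2 is 1.54 Å long (0.81).

Where does the transition state lie? The transition state comes at 39% of the stretch of the path in which the bonds change. How high does it stand? The calculation puts it at a barrier of 42.5 kcal/mol in electronic energy above the minimum at the reactant end of the path at B3LYP-D3(BJ)/def2-SVP in the gas phase. Beside that figure stands a barrier of 44.9 kcal/mol in electronic energy above the minimum at the reactant end of the path at ωB97M-V/def2-TZVP//B3LYP-D3(BJ)/def2-SVP in the gas phase.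

How far have the bonds moved at that point? The four forming and breaking bonds have made 46% of their change in bond order at the transition state, on average: by that measure (under 40% early, over 60% late) it is central; where it lies on the way, in per cent of the stretch, is another measure. Which ring bond has come further there, C5-O2 or N3-O8? C5-O2 is further along than N3-O8 at the transition state.

Do the bonds change together or one after the other? Along the path C7-N3 lags behind N3-O8, and along the path C7-C1 lags behind N3-O8. For C5-O2, along the path C5-O2 changes before C7-N3, and along the path C5-O2 changes before C7-C1. Along the path C7-C1 and C7-N3 change together. Along the path the bonds change in one stage. Want the places? C5-O2 reaches half of its change at 18% of the stretch of the path in which the bonds change, N3-O8 reaches half of its change at 33% of that stretch, and C7-N3 reaches half of its change at 64% of that stretch.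

Now return to C7-N3 and C7-C1. 98% into the stretch of the path in which the bonds change, the electronic energy at B3LYP-D3(BJ)/def2-SVP in the gas phase stands at 16.4 kcal/mol below the minimum at the reactant end of the path; C7-N3 is 1.44 Å long (bond order 0.94), C7-C1 is 2.02 Å long (0.09), N3-O8 is 2.71 Å long (0.00), C5-O2 is 2.60 Å long (0.01). At 98% of that stretch the path is not yet at its end: the energy there lies 30.1 kcal/mol above the minimum at the product end of the path. The step carries a reaction energy in electronic energy between the minima at the two ends of the path at B3LYP-D3(BJ)/def2-SVP in the gas phase that comes to -46.5 kcal/mol.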